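Question: how far can the median barrier of a class stand in for the barrier of one of its members?

Answer. The case comes before the class, and the case is `C[c:4]1[cH:9]o[c:7](O)[c:3]1N>>C[C:4]1=[C:3](N)[C:7]2(O)O[CH:9]21`. The reactant `C[c:4]1[cH:9]o[c:7](O)[c:3]1N` is drawn as a five-membered ring of four carbons and one oxygen. C7 carries a hydroxyl group and C3 an amino group, C4 carries a methyl group, and C9 carries a hydrogen. C7 and C9 are the two ring carbons bonded to the ring oxygen, and in the reactant they are not bonded to one another. The product `C[C:4]1=[C:3](N)[C:7]2(O)O[CH:9]21` is bicyclic. C7-C9 forms, so C7, C9 and the oxygen between them now make a ring of three atoms, while C7, C3, C4 and C9 make a ring of four carbons joined to it along the new bond. In the product drawing C7-C3 drops to a single bond, C3-C4 rises to a double bond, and C4-C9 drops to a single bond. One bond forms and nothing is cut, and the substituents stay on their atoms. At the saddle point C7 and C9 form a ring of three atoms with the ring oxygen, a spectator, while the reacting atoms C7, C3, C4 and C9 form the larger ring.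

How high is the climb from the reactant to that saddle point? As to the convention of the energies, barriers are counted from the minimum at the reactant end of the path; unless something else is named they are given in electronic energy, in the gas phase, at ωB97M-V/def2-TZVP//B3LYP-D3(BJ)/def2-SVP. For this reaction the computed path shows an 88.8 kcal/mol barrier in electronic energy above the minimum at the reactant end of the path at ωB97M-V/def2-TZVP//B3LYP-D3(BJ)/def2-SVP in the gas phase. What lies at the other end of the path? The bicyclic product comes with a reaction energy of 58.9 kcal/mol in electronic energy between the minima at the two ends of the path at ωB97M-V/def2-TZVP//B3LYP-D3(BJ)/def2-SVP in the gas phase. As to where the saddle point lies along the way, the transition state is central.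

Now the class. What do the members share, and over which reactions are their numbers counted?

The class is defined by the bonds that form and change their bond order (C7-C9 forms, and C7-C3 and C3-C4 and C4-C9 change their bond order), by one reactant molecule and by the RGD1 data set, computed anew at B3LYP-D3(BJ)/def2-SVP; nothing else is shared by rule. The numbers of the class are counted over the 39 reactions of this class from the RGD1 data set that we have computed anew, each with a path of our own that joins its two ends.

The anchor is a median barrier of the class of 86.2 kcal/mol in electronic energy above the minimum at the reactant end of the path. How wide is the spread around it? The count marks its two sides with a 10th-percentile barrier of the class of 75.5 kcal/mol and a 90th-percentile barrier of the class of 91.3 kcal/mol.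

What does the card say for this reaction when this reaction is taken out of the count? Here the class card's estimate of 86.1 kcal/mol for the barrier in electronic energy above the minimum at the reactant end of the path at ωB97M-V/def2-TZVP//B3LYP-D3(BJ)/def2-SVP in the gas phase, made without this reaction, came out 2.7 kcal/mol too low. How does the card do over its own members? The same test gives a mean absolute error of 5.7 kcal/mol for the card's own estimate of the barrier in electronic energy (the median of the other members), each member left out in turn.

The lengths remain, and only one bond forms, so C7-C9 is the distance to ask about. Among the saddle points counted, the calculations find a median C7-C9 length of 1.86 Å at the transition states of the class, framed by a 10th-percentile C7-C9 length of 1.82 Å and a 90th-percentile C7-C9 length of 1.94 Å. This reaction's own optimised saddle point has C7-C9 at 1.93 Å at the transition state. Set against that length, the class card's estimate of 1.86 Å for C7-C9 at the transition state, made without this reaction, came out 0.07 Å too short.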